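In `CC[CH:2]=[C:7]=O.FC=[C:1]=[O:6]>>CC[C@H:2]1[C:7](=O)[O:6]/[C:1]1=C\F`, two bonds have to be made, C2-C1 and C7-O6, and none is broken outright. C2-C7 drops to a single bond, and C1-O6 drops to a single bond. The four labelled atoms come in pairs from the two partners. C2 and C7 belong to the ketene `CC[CH:2]=[C:7]=O`, where C2 carries the ethyl group and a hydrogen, and C7 carries an unlabelled oxygen. C1 and O6 belong to the ketene `FC=[C:1]=[O:6]`, where C1 is the central carbon, bonded to O6 on one side and to the carbon bearing fluorine on the other. In the product `CC[C@H:2]1[C:7](=O)[O:6]/[C:1]1=C\F`, C7 is joined to C2 and O6, and C1 is joined to O6 and C2, so a ring of four atoms closes. C7 keeps its unlabelled oxygen as a carbonyl group, and C1 keeps its double bond to the carbon bearing fluorine, which now stands outside the ring. The step drawn here, read from left to right, is a [2+2] cycloaddition of two ketenes to a 4-alkylidene beta-lactone (the diketene type).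

What remains open can be put as questions. How high does the saddle point lie above the two separated ketenes? How much energy does the step release? What becomes of both numbers when the level changes? The saddle point and the minima on both sides were optimised at B3LYP-D3(BJ)/def2-SVP, and the two further levels are single points on those geometries. Energies are given in electronic energy at B3LYP-D3(BJ)/def2-SVP in the gas phase, unless something else is named, and a barrier is counted from the separated molecules.

At the level of the geometry, the calculation finds a 7.6 kcal/mol barrier in electronic energy above the separated molecules at B3LYP-D3(BJ)/def2-SVP in the gas phase. For the step as a whole, the computed result is a reaction energy in electronic energy between the separate, relaxed molecules of the two sides at B3LYP-D3(BJ)/def2-SVP in the gas phase that comes to -41.5 kcal/mol.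

Next comes M06-2X/6-311+G(d,p), with a different functional and a different basis set. This single point yields a 7.8 kcal/mol barrier in electronic energy above the separated molecules at M06-2X/6-311+G(d,p)//B3LYP-D3(BJ)/def2-SVP in the gas phase. Across the whole step it has a reaction energy in electronic energy between the separate, relaxed molecules of the two sides at M06-2X/6-311+G(d,p)//B3LYP-D3(BJ)/def2-SVP in the gas phase that comes to -40.6 kcal/mol. Set against B3LYP-D3(BJ)/def2-SVP, M06-2X/6-311+G(d,p)//B3LYP-D3(BJ)/def2-SVP moves the barrier, counted from the separated molecules, by 0.3 kcal/mol, which counts as about the same, both in electronic energy in the gas phase.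

The remaining level differs from the one just named in its basis set. Its single point places the saddle point at an 8.6 kcal/mol barrier in electronic energy above the separated molecules at M06-2X/def2-TZVP//B3LYP-D3(BJ)/def2-SVP in the gas phase. For the step as a whole, this last single point has a reaction energy in electronic energy between the separate, relaxed molecules of the two sides at M06-2X/def2-TZVP//B3LYP-D3(BJ)/def2-SVP in the gas phase that comes to -40.7 kcal/mol.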